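The reactant `CCC[C@H]1C[C@@H:9]2[C:5](=O)[O:6][C@H:8]1[CH:7]=[CH:1]2` is a bicycle with three bridges between C9 and C8. The first bridge is the ester unit: C5 carries a carbonyl oxygen and binds C9 on one side and O6 on the other, and O6 binds C8. The second bridge is the alkene, with C1 on C9 and C7 on C8. The third bridge is a methylene group on C9 and, next to C8, a ring carbon with a propyl group.

The step as drawn is `CCC[C@H]1C[C@@H:9]2[C:5](=O)[O:6][C@H:8]1[CH:7]=[CH:1]2>>O=[C:5]=[O:6].CCC[C@H]1C[CH:9]=[CH:1][CH:7]=[CH:8]1`. The step drawn here, read from left to right, is a retro-Diels-Alder loss of carbon dioxide from the bicyclic adduct of a 2-pyrone and an alkene.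

Which bonds change? Two bonds break, C9-C5 and C8-O6. C9-C1 rises to a double bond, C7-C8 rises to a double bond, C1-C7 drops to a single bond, and O6-C5 rises to a double bond. What stays behind is the six-membered ring of `CCC[C@@H]1C=CC=CC1`, still with its propyl group, and the bridge leaves as `O=C=O`.

Where do the structures come from? The saddle point and the minima on both sides were optimised at B3LYP-D3(BJ)/def2-SVP, and each other level is a single point on those geometries.

How high is the barrier at the level of the geometry, and what do the other two levels give for this same saddle point? Here the level is B3LYP-D3(BJ)/def2-SVP in the gas phase, energies are told in electronic energy and a barrier is measured from the reactant at its lowest located minimum, save where something else is named. The saddle point stands at a barrier of 31.8 kcal/mol in electronic energy above the reactant at its lowest located minimum at B3LYP-D3(BJ)/def2-SVP in the gas phase. With the dispersion label gone from the name and the basis set unchanged, the step has a barrier of 32.0 kcal/mol in electronic energy above the reactant at its lowest located minimum at B3LYP/def2-SVP//B3LYP-D3(BJ)/def2-SVP in the gas phase. With another functional and another basis set, the step has a barrier of 38.6 kcal/mol in electronic energy above the reactant at its lowest located minimum at ωB97M-V/def2-TZVP//B3LYP-D3(BJ)/def2-SVP in the gas phase.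

What of the balance between the two sides of the drawn equation? The step comes with a -2.4 kcal/mol reaction energy in electronic energy between the separate, relaxed molecules of the two sides at B3LYP-D3(BJ)/def2-SVP in the gas phase. Next stands a -7.8 kcal/mol reaction energy in electronic energy between the separate, relaxed molecules of the two sides at B3LYP/def2-SVP//B3LYP-D3(BJ)/def2-SVP in the gas phase. The third value is a -0.8 kcal/mol reaction energy in electronic energy between the separate, relaxed molecules of the two sides at ωB97M-V/def2-TZVP//B3LYP-D3(BJ)/def2-SVP in the gas phase.

How far does each single-point barrier lie from the barrier at the level of the geometry? From B3LYP-D3(BJ)/def2-SVP to B3LYP/def2-SVP//B3LYP-D3(BJ)/def2-SVP the barrier, counted from the reactant at its lowest located minimum, moves by 0.2 kcal/mol: the two values count as about the same; both barriers are in electronic energy in the gas phase. For the remaining level, from B3LYP-D3(BJ)/def2-SVP to ωB97M-V/def2-TZVP//B3LYP-D3(BJ)/def2-SVP the barrier, counted from the reactant at its lowest located minimum, rises by 6.8 kcal/mol; both barriers are in electronic energy in the gas phase.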